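In `FC(F)(F)O/[CH:7]=[CH:3]\[O:5][CH2:9][CH:1]=[CH2:6]>>FC(F)(F)O[C@@H:7]([CH2:6][CH:1]=[CH2:9])[CH:3]=[O:5]`, a trifluoromethoxy group and one hydrogen sit on C7, and the oxygen of that group stands on the same side of the C7-C3 double bond as O5. C3 carries one hydrogen and O5. On the far side of O5 lies the methylene carbon C9, joined to C1, a carbon with one hydrogen, which is double-bonded to the methylene end C6. The reactant is an ether: O5 links a vinyl unit with the trifluoromethoxy group at its end carbon to an allyl unit. The reacting atoms C7, C3, O5, C9, C1 and C6 form a ring of six atoms at the transition state. C7-C6 forms, joining the two ends of this chain of atoms, and O5-C9 breaks. C3-O5 rises to a double bond, C9-C1 rises to a double bond, and C7-C3 and C1-C6 each drop to a single bond. In the product, C3 is an aldehyde carbon, C9 is the methylene end of a new terminal alkene, and C7 is a stereocentre that bears the trifluoromethoxy group, a hydrogen, C3 and C6.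

53 reactions that we have computed ourselves make up a card (a summary in numbers, counted over reactions of one class) of this reaction's class: each is, as drawn, a Claisen-type [3,3]-sigmatropic rearrangement of an allyl vinyl or allyl aryl ether, sulfide or amine; without exception they start from a 1-substituted allyl vinyl ether; of each the card counts the path that passes through a boat-shaped saddle point.

From member to member of the card the (Z) group on the end carbon of the vinyl part changes; as drawn they differ in nothing else.

Electronic energies throughout, at ωB97M-V/def2-TZVP//B3LYP-D3(BJ)/def2-SVP in the gas phase; barriers are measured from the minimum at the reactant end of the path.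

From 32.0 kcal/mol to 36.2 kcal/mol run the middle eight tenths of the card's barriers; the median of all is 32.7 kcal/mol.

The card checks itself: one member is left out and estimated by the median of the rest, and so each in turn; the mean miss is 1.3 kcal/mol, and 81% of the members are met within two kcal/mol.

The other members' median gives this reaction 32.7 kcal/mol.

This reaction's calculated barrier is 37.4 kcal/mol.

Of the card's barriers eight in ten fill a range, and this one lies over its upper end.

The estimate is 4.7 kcal/mol too low; this miss is larger than the card's mean error, 1.3 kcal/mol.

At the saddle point, the card has C7-C6 between 2.45 Å and 2.57 Å in eight of ten reactions and estimates 2.51 Å; calculated: 2.48 Å; the card has O5-C9 between 2.02 Å and 2.11 Å in eight of ten reactions and estimates 2.08 Å; calculated: 2.09 Å.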